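`[CH:9]#[N+:8][NH-:1].Fc1cc(F)cc([C:6]#[CH:2])c1>>Fc1cc(F)cc(-[c:6]2[cH:9][n:8][nH:1][cH:2]2)c1`

`[CH:9]#[N+:8][NH-:1].CC(C)C[C:6]#[CH:2]>>CC(C)C[c:6]1[cH:9][n:8][nH:1][cH:2]1`

Taken from left to right as drawn, each of the two reactions is a 1,3-dipolar cycloaddition of a nitrile imine to an alkyne.

Both the 3,5-difluorophenyl member and the isobutyl member start from the same nitrile imine, `[CH:9]#[N+:8][NH-:1]`: a chain of three atoms, C9, N8 and N1, with the triple bond C9-N8, a positive formal charge on N8 and a negative formal charge on N1. Its partner on the left-hand side is a terminal alkyne, `Fc1cc(F)cc([C:6]#[CH:2])c1` in the 3,5-difluorophenyl member and `CC(C)C[C:6]#[CH:2]` in the isobutyl member, with the triple bond C6-C2 and a hydrogen on C2. The right-hand side of each member is a single molecule, `Fc1cc(F)cc(-[c:6]2[cH:9][n:8][nH:1][cH:2]2)c1` and `CC(C)C[c:6]1[cH:9][n:8][nH:1][cH:2]1` respectively, with a five-membered ring of C6, C9, N8, N1 and C2. Two bonds are new in that ring: C9-C6 and N1-C2. No bond breaks, and the formal charges are gone. C9-N8 and C6-C2 are ring bonds on the right-hand side, and neither is a triple bond there. The changed group is the 3,5-difluorophenyl ring in one member and the isobutyl chain in the other. On both sides it sits directly on C6, an atom whose bonds change: on the alkyne carbon at the left, and on the ring carbon that carries the new bond C9-C6 at the right.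

The four reaction energies are computed at B3LYP-D3(BJ)/def2-SVP for the gas phase; either member's reaction energy is a difference between the separate, relaxed molecules of the two sides: right-hand side less left-hand side; the same structures, optimised at B3LYP-D3(BJ)/def2-SVP, are used for both kinds of energy, and the harmonic frequencies come from that level; lower means more negative or less positive, and a lower member is named only where the two differ by more than 1.0 kcal/mol; in the zero-point-corrected energy each molecule's electronic energy is raised by the zero-point energy of its harmonic vibrations.

Taken in electronic energy, the reaction energy is -110.3 kcal/mol in the 3,5-difluorophenyl member's case and -108.0 kcal/mol in the isobutyl member's: a difference of 2.3 kcal/mol, and the 3,5-difluorophenyl member lies lower.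

The reaction energies in the zero-point-corrected energy are -103.3 kcal/mol (the 3,5-difluorophenyl member) and -101.0 kcal/mol (the isobutyl member): the 3,5-difluorophenyl member is lower in reaction energy by 2.3 kcal/mol.

The isobutyl member's reaction energy less the 3,5-difluorophenyl member's equals the energy of an exchange on paper, in which the isobutyl member's reaction runs forwards and the 3,5-difluorophenyl member's backwards.

From electronic energy to the zero-point-corrected energy, +7.0 kcal/mol is the shift of the 3,5-difluorophenyl member's reaction energy and +7.0 kcal/mol that of the isobutyl member's: the difference stays at +2.3 kcal/mol, the same to the tenth.

Within the class (190 counted pairs from 199 reactions), one reaction energy shifts by 5.9 kcal/mol and a pair's difference by 0.1 kcal/mol (median sizes); in eight pairs out of ten the difference changes by 0.4 kcal/mol at most; a lower member can be named in electronic energy in 136 pairs: in the zero-point-corrected energy the same member is lower in 135, the other in none, and the call is too close in 1; this pair was itself counted for the class.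

For a pair of the class that was not counted, no correction is applied: the difference in electronic energy is taken over in the zero-point-corrected energy, and eight times out of ten that misses by 0.4 kcal/mol or less; the lower member stays the lower in 135 of 136 pairs that can be ranked; a difference changes by 0.1 kcal/mol in the median, a reaction energy on its own shifts by 5.9 kcal/mol: at least twice as much; what is measured is the change of the kind of energy, not the error of the harmonic treatment.

The rule holds exactly here: the difference is the same to the tenth at both settings; in electronic energy as in the zero-point-corrected energy, the lower reaction energy belongs to the 3,5-difluorophenyl member.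

How often such an estimate holds was counted on some computed cases of the class; for further cases it may hold less often.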